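`Cl[C:3]1=[CH:5]C[CH:1]=[CH:2]1.CC1(C)CC(C)(C)[C:8]1=[S:9]`

A chlorine atom stands on C3, next to the reacting carbon C5, and on each side of the thiocarbonyl carbon C8 stands a ring carbon bearing two methyl groups, in the step as drawn: `Cl[C:3]1=[CH:5]C[CH:1]=[CH:2]1.CC1(C)CC(C)(C)[C:8]1=[S:9]>>CC1(C)CC(C)(C)[C:8]12[C@H:5]1C[C@H:1]([CH:2]=[C:3]1Cl)[S:9]2`. As drawn, from left to right, this step is a hetero-Diels-Alder reaction of a diene with a thiocarbonyl compound. The diene `Cl[C:3]1=[CH:5]C[CH:1]=[CH:2]1` is a five-membered carbon ring with one methylene group as its saturated member. Its double bonds are C5-C3 and C2-C1, joined by the single bond C3-C2, and the methylene group links the diene ends C5 and C1, each of which carries one hydrogen. The thiocarbonyl compound `CC1(C)CC(C)(C)[C:8]1=[S:9]` is a four-membered carbon ring with an exocyclic double bond to sulfur. That double bond is C8-S9. The product `CC1(C)CC(C)(C)[C:8]12[S:9][C@H:1]1[CH:2]=[C:3](Cl)[C@@H:5]2C1` is one molecule. Its new bonds are C5-C8, which joins a diene end to the thiocarbonyl carbon, and C1-S9, which joins the remaining diene end to sulfur. No bond is lost outright: C5-C3, C2-C1 and C8-S9 drop to single bonds, and C3-C2 rises to a double bond. A new six-membered ring with one sulfur atom in it closes, and the methylene group of the diene bridges it. C8 becomes a spiro carbon, shared by this new ring and the cyclobutane ring. The product as drawn gives C5 and C1 defined configurations. For both reaction energies the reactant side's energy is taken off the product side's: a difference between the separate, relaxed molecules of the two sides; a single level serves throughout, B3LYP-D3(BJ)/def2-SVP in the gas phase, for geometries and harmonic frequencies too; throughout this class two molecules become one. A correction of +4.5 kcal/mol leads from this step's reaction energy of -21.9 kcal/mol in electronic energy to -17.4 kcal/mol with zero-point energy. Joining two molecules into one turns part of their free motion into vibrations; each vibration holds zero-point energy even at absolute zero, and the product side carries more of that energy: the surplus is the correction. Over 30,156 computed steps of every class in which two molecules become one (up to 28 non-hydrogen atoms), the corrections have their median at +4.5 kcal/mol; +3.4 kcal/mol to +5.6 kcal/mol holds four in five; for a step whose class is not counted, that gives the rule by the count of molecules: electronic reaction energy plus 4.5 kcal/mol, margin 1.1 kcal/mol. That count is mostly of cycloadditions, though, and a whole class of any kind can lie outside its margin. In this class by itself 160 steps are counted: a median correction of +3.9 kcal/mol, with four in five from +3.1 kcal/mol to +4.7 kcal/mol; the step told here stands inside that range. On a further step of the class the estimate of the reaction energy with zero-point energy is its electronic reaction energy plus 3.9 kcal/mol, with a margin of 0.8 kcal/mol, that range's farthest reach from its median, which covers at least four in five of the counted steps; what the margin covers is the correction's spread, not the error of a reaction energy. On this step the rule by the count of molecules gives -17.4 kcal/mol, which is the computed value to the tenth. With the class's median instead, -21.9 kcal/mol plus 3.9 kcal/mol makes -18.0 kcal/mol, 0.6 kcal/mol away from the computed -17.4 kcal/mol, inside the class's margin of 0.8 kcal/mol; the nearer estimate is the one by the count of molecules.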